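The question asks for the bonds to be made and broken in `N/[CH:4]=[N:5]/[O:6][CH:1]=O>>N[CH:4]1[N:5]([CH:1]=O)[O:6]1`, by their atom labels, and for the barrier of this step and its place among steps of its kind. The bonds that change in this step: a carbon-nitrogen bond forms, a carbon-oxygen bond forms, a carbon-oxygen bond breaks and a carbon-nitrogen double bond becomes a single bond; the members of its class, steps that start from one molecule, drawn from a public data set and recomputed here, share this pattern. Of a structure only the changing bonds, and which of them have an atom in common, decide on membership; 9 non-hydrogen atoms is the largest member's size.

The reactant is an open chain that runs C4, N5, O6, C1, with no ring and no formal charge. C4 carries an amino group and one hydrogen and is joined to N5 by a double bond. N5 has no hydrogen and is bonded to O6. O6 links N5 to C1, the carbon of a formyl group, which bears one hydrogen and a doubly bonded oxygen. In the step C1-O6 breaks and C1-N5 forms, which moves the formyl group from O6 to N5. C4-O6 forms and C4-N5 drops to a single bond. The product is uncharged as well and holds a new three-membered ring of C4, N5 and O6, with the amino group and a hydrogen on C4 and the formyl group on N5.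

Gas phase, electronic energies, barriers from the minimum at the reactant end of the path; the geometries come from B3LYP-D3(BJ)/def2-SVP. 59.6 kcal/mol at M06-2X/def2-TZVP, 58.3 kcal/mol at ωB97M-V/def2-TZVP: this step's barrier moves by -1.3 kcal/mol between the two. Eight of ten of the 74 steps of its class computed alike show a move between -3.7 kcal/mol and -1.8 kcal/mol, with a median of -2.6 kcal/mol: this step lies over the upper end of that span. Take the barrier at M06-2X/def2-TZVP of a next step computed alike and add the median of its class; the barrier at ωB97M-V/def2-TZVP should lie within 1.1 kcal/mol of that: of the steps counted, eight of ten or more bear that out. This step's own two misses: 1.3 kcal/mol with nothing added, 1.3 kcal/mol with the median added (57.0 kcal/mol against 58.3 kcal/mol); the second is outside the allowance. This step is itself among the 74 steps counted.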